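Exam question: how high is the barrier of the step below, and how far does that number differ from one level of theory to another?

In `C[S:9](C)=O`, the sulfur atom S9 carries two methyl groups and one oxygen. In `O=[N+]([O-])c1ccc([C:3](=[O:4])[O:1][OH:2])cc1`, a benzene ring bears a nitro group and, in the position opposite to it, the carbon C3. That carbon has a double bond to O4 and a single bond to O1. O1 is bonded to O2, and O2 bears H2, so O2 stands at the open end of the chain.

The step as drawn is `C[S:9](C)=O.O=[N+]([O-])c1ccc([C:3](=[O:4])[O:1][OH:2])cc1>>C[S:9](C)(=O)=[O:2].O=[N+]([O-])c1ccc([C:3]([OH:4])=[O:1])cc1`. The step drawn here, read from left to right, is an oxidation of a sulfoxide to a sulfone by a peracid. Reading the two sides against each other, O2 leaves O1 and ends on S9, while H2 leaves O2 and ends on O4. Two bonds form, S9-O2 and H2-O4, and two break, O2-H2 and O2-O1. At C3, O1-C3 rises to a double bond and C3-O4 drops to a single bond, so this carbon keeps both of its oxygens.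

The saddle point and the minima on both sides were optimised at B3LYP-D3(BJ)/def2-SVP in the gas phase, and every other level named below is a single point on those structures. How high is the barrier at the level of the optimisation? What is the energy of the whole step? What do the other levels give for these two quantities, and how far does each barrier stand from the first?

Barriers are counted from the separated molecules; unless something else is named they are given in electronic energy, in the gas phase, at B3LYP-D3(BJ)/def2-SVP. The calculation gives a 3.7 kcal/mol barrier in electronic energy above the separated molecules at B3LYP-D3(BJ)/def2-SVP in the gas phase. For the whole step, it finds a reaction energy of -55.2 kcal/mol in electronic energy between the separate, relaxed molecules of the two sides at B3LYP-D3(BJ)/def2-SVP in the gas phase.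

Which numbers belong to B3LYP/6-31G(d)? Here the single points yield a 6.1 kcal/mol barrier in electronic energy above the separated molecules at B3LYP/6-31G(d)//B3LYP-D3(BJ)/def2-SVP in the gas phase. Beside it stands a reaction energy of -56.7 kcal/mol in electronic energy between the separate, relaxed molecules of the two sides at B3LYP/6-31G(d)//B3LYP-D3(BJ)/def2-SVP in the gas phase. Set against B3LYP-D3(BJ)/def2-SVP, B3LYP/6-31G(d)//B3LYP-D3(BJ)/def2-SVP raises the barrier, counted from the separated molecules, by 2.4 kcal/mol, both in electronic energy in the gas phase.

The next level to take up is PBE0-D3(BJ)/def2-SVP, which uses the basis set of the optimisation. Its single points yield a 6.7 kcal/mol barrier in electronic energy above the separated molecules at PBE0-D3(BJ)/def2-SVP//B3LYP-D3(BJ)/def2-SVP in the gas phase. With it comes a reaction energy of -59.5 kcal/mol in electronic energy between the separate, relaxed molecules of the two sides at PBE0-D3(BJ)/def2-SVP//B3LYP-D3(BJ)/def2-SVP in the gas phase. Set against B3LYP-D3(BJ)/def2-SVP, PBE0-D3(BJ)/def2-SVP//B3LYP-D3(BJ)/def2-SVP raises the barrier, counted from the separated molecules, by 3.0 kcal/mol, both in electronic energy in the gas phase.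

Two levels remain, taken one basis set after the other. The first of them, M06-2X/6-311+G(d,p), has a 16.3 kcal/mol barrier in electronic energy above the separated molecules at M06-2X/6-311+G(d,p)//B3LYP-D3(BJ)/def2-SVP in the gas phase. For the whole step, the computed value is a reaction energy of -58.8 kcal/mol in electronic energy between the separate, relaxed molecules of the two sides at M06-2X/6-311+G(d,p)//B3LYP-D3(BJ)/def2-SVP in the gas phase. Set against B3LYP-D3(BJ)/def2-SVP, M06-2X/6-311+G(d,p)//B3LYP-D3(BJ)/def2-SVP raises the barrier, counted from the separated molecules, by 12.6 kcal/mol, both in electronic energy in the gas phase.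

The second, M06-2X/def2-TZVP, has an 18.0 kcal/mol barrier in electronic energy above the separated molecules at M06-2X/def2-TZVP//B3LYP-D3(BJ)/def2-SVP in the gas phase. For the whole step, the calculation arrives at a reaction energy of -72.5 kcal/mol in electronic energy between the separate, relaxed molecules of the two sides at M06-2X/def2-TZVP//B3LYP-D3(BJ)/def2-SVP in the gas phase. Set against B3LYP-D3(BJ)/def2-SVP, M06-2X/def2-TZVP//B3LYP-D3(BJ)/def2-SVP raises the barrier, counted from the separated molecules, by 14.3 kcal/mol, both in electronic energy in the gas phase. M06-2X/def2-TZVP puts the barriers of this class too high, and here B3LYP-D3(BJ)/def2-SVP happens to be the better guide: in the gas phase it gives this step an electronic barrier of 3.7 kcal/mol above the separated molecules.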